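Notes on one change, methyl against methoxymethyl. The reaction as drawn for the methyl member: `C/[CH:4]=[CH:8]/[CH:1]=[CH2:5].O=C[C:7](F)=[CH2:3]>>C[C@H:4]1[CH:8]=[CH:1][CH2:5][C@:7](F)(C=O)[CH2:3]1`. The other member swaps in the diene `[CH2:5]=[CH:1]/[CH:8]=[CH:4]/COC`, and `[CH2:3]=[C:7](F)C=O` is the dienophile in both. Reading the drawing: C7 carries fluorine and the formyl group, C3 beside it is a bare methylene end, and C5 is the methylene end of the diene. C4, the other diene terminus, carries the group that varies. Two bonds form, C5-C7 and C4-C3, so a six-membered ring closes. C1-C8 rises to a double bond, while C5-C1, C8-C4 and C7-C3 each drop to a single bond. The varied group sits directly on an atom that gains a bond. Methoxymethyl is methyl with a methoxy group in place of one hydrogen, which puts its oxygen one carbon away from C4.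

From the structures one would expect methyl to be the slightly better donor into the diene. The forecaster reasoned that the oxygen of methoxymethyl would trim that donation and raise the barrier slightly. The forecaster argued that the same group would offer more surface for contact with the dienophile and that its ether oxygen could settle near a polarized carbon-hydrogen bond. That attraction was expected to lower the barrier by a comparable amount. The forecaster concluded that the two effects would largely cancel. It expected the two barriers to come out about the same, with a gap too slight to call real.

Unless something else is named, an energy here is an electronic energy at ωB97M-V/def2-TZVP on geometries from B3LYP-D3(BJ)/def2-SVP in the gas phase and a barrier is counted from the separated molecules. On the two barriers, the blind forecast that the two barriers would come out about the same does not hold: the barrier in electronic energy above the separated molecules at ωB97M-V/def2-TZVP//B3LYP-D3(BJ)/def2-SVP in the gas phase for the methyl member, 17.5 kcal/mol, is higher than that for the methoxymethyl member, 16.3 kcal/mol. As for the size of the gap, the blind forecast of 0.5 kcal/mol for the gap between the two barriers in electronic energy above the separated molecules at ωB97M-V/def2-TZVP//B3LYP-D3(BJ)/def2-SVP in the gas phase came out 0.7 kcal/mol too small. Now the change itself: the barrier in electronic energy above the separated molecules at ωB97M-V/def2-TZVP//B3LYP-D3(BJ)/def2-SVP in the gas phase of the methoxymethyl member lies 1.2 kcal/mol below that of the methyl member.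

Next, the two transition states, one bond at a time. For charges and for how far a bond has come, note that bond orders are Wiberg bond orders in the IAO basis and charges are IAO charges, at B3LYP-D3(BJ)/def2-SVP. Each transition state is exo, with the formyl group s-cis to the C7-C3 double bond and the reacting atoms in a ring of six atoms. The varied group stands on C4. The bond to ask about next is C4-C3. The methyl member's saddle point shows lengths of 2.46 Å for C5-C7 and 2.08 Å for C4-C3 at the transition state of the methyl member. The methoxymethyl member's saddle point shows lengths of 2.50 Å for C5-C7 and 2.07 Å for C4-C3 at the transition state of the methoxymethyl member. Across the pair, the two members are about the same in the C4-C3 distance, the charge on C5, the charge on C4, the charge on C7 and the charge on C3, all at the transition state. The other new bond is C5-C7: C5-C7 at the transition state of the methoxymethyl member, 2.50 Å, is longer than that bond at the transition state of the methyl member, 2.46 Å. Inside each member the two bonds can be set against each other: at the transition state of the methyl member, C4-C3 is further along than C5-C7, and at the transition state of the methoxymethyl member, C4-C3 is further along than C5-C7. On the position along the path, the transition state is early in both members. Where the step ends: the reaction energy in electronic energy between the separate, relaxed molecules of the two sides at ωB97M-V/def2-TZVP//B3LYP-D3(BJ)/def2-SVP in the gas phase for the methoxymethyl member, -48.2 kcal/mol, is lower than that for the methyl member, -47.0 kcal/mol. One last pair of barriers: the barrier in electronic energy above the separated molecules at B3LYP-D3(BJ)/def2-SVP in the gas phase for the methyl member, 10.9 kcal/mol, is higher than that for the methoxymethyl member, 9.0 kcal/mol.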